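Five atoms make up the ring in which the bonds change at the saddle point of `C[C:9](C)=[S+:6][O-:5].C[C:7]#[C:4]c1cccnc1>>C[C:9]1(C)[S:6][O:5][C:7](C)=[C:4]1c1cccnc1`: C9, S6 and O5 from one partner, C7 and C4 from the other. One partner, `C[C:9](C)=[S+:6][O-:5]`, carries a carbon-sulfur double bond with an oxygen on the sulfur. As drawn, S6 bears a positive formal charge, O5 bears a negative one, and C9 holds two methyl groups. The other partner, `C[C:7]#[C:4]c1cccnc1`, is an internal alkyne. Its C7 bears a methyl group and its C4 bears a pyridine ring, joined through a ring carbon with one carbon between it and the ring nitrogen. The chain C9, S6, O5 has C9 and O5 as its ends, and the alkyne offers C4 and C7 to them. The product `C[C:7]1=[C:4](c2cccnc2)[C:9](C)(C)[S:6][O:5]1` shows how the ends pair up: C9 is joined to C4, and O5 is joined to C7. The pyridine-bearing carbon therefore stands next to C9, and the methyl-bearing carbon stands next to O5. Two bonds form, C9-C4 and O5-C7, and each of them links the two partners. C9-S6 drops to a single bond, and C4-C7 drops from a triple to a double bond. The product carries a five-membered ring in which sulfur and oxygen are bonded to each other, and the one double bond of that ring lies between C7 and C4. C9 is now a ring carbon with four single bonds, two of them to its methyl groups, and the product is drawn with no formal charges. The six-membered pyridine ring is drawn the same on both sides of the arrow. How high is the barrier to this ring closure?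

Each number in a solvent rests on single points at the gas-phase geometries, in electronic energy at B3LYP-D3(BJ)/def2-SVP, and is set against the gas phase; the barrier is counted from the complex of the two partners; up to 0.5 kcal/mol counts as about the same. For this ring closure the calculation gives a barrier of 23.7 kcal/mol in the gas phase. Acetonitrile raises the barrier by 1.5 kcal/mol in the conductor-like model and raises it by 1.3 kcal/mol in SMD. Toluene raises the barrier by 0.8 kcal/mol in the conductor-like model and raises it by 0.6 kcal/mol in SMD. In the conductor-like model the barrier comes out 0.7 kcal/mol higher in acetonitrile than in toluene. The charges are IAO charges. The labelled atoms are C9, S6 and O5 of the sulfur-oxygen partner and C7 and C4 of the alkyne; at them C9-C4 and O5-C7 form, C9-S6 drops to a single bond, C4-C7 drops from a triple to a double bond, and S6-O5 is drawn single on both sides. Signs aside, the labelled atoms bear 0.29 e less charge at the transition state than at the reactant end of the path. Of every 100 steps computed alike whose labelled atoms bear over 0.10 e less charge, signs aside, at the transition state, acetonitrile in the conductor-like model lowers the barrier in 31, leaves it about the same in 36 and raises it in 33: this step is one of the 33 with the higher barrier; in SMD acetonitrile raises this step's barrier. A basis as small as def2-SVP describes oxidised sulfur poorly. With the geometries unchanged, a better level, ωB97M-V/def2-TZVP, gives this step a gas-phase barrier of 31.1 kcal/mol.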